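`CC[C:3]1=[CH:4][C:5](C)(C)[S:9][CH:2]=[CH:6]1`

Which bonds have to be made and broken, from S9-C5 round to C6-C2, when you read `CC[C:3]1=[CH:4][C:5](C)(C)[S:9][CH:2]=[CH:6]1>>CC/[C:3]([CH:4]=[C:5](C)C)=[CH:6]/[CH:2]=[S:9]`? As drawn, from left to right, this step is a six-electron ring opening of a 2H-thiopyran, in which the bond from sulfur to the saturated ring carbon breaks, to an open-chain thiocarbonyl compound with a cis middle double bond.

Start on the left. You have a six-membered ring of five carbons and one sulfur, running S9, C2, C6, C3, C4, C5 and back to S9. Its two double bonds are C4-C3 and C6-C2. What is gone on the right? S9-C5, the one bond that breaks. What is new? No pair of atoms is joined on the right that was apart on the left; what is new lies in the order of bonds already there. S9-C2 rises to a double bond. C5-C4 rises to a double bond, and C3-C6 rises to a double bond. C4-C3 drops to a single bond, and C6-C2 drops to a single bond. The right side is an open chain with S9 at one end, C5 at the other and three double bonds. Sulfur has two carbon neighbours on the left, C2 and C5, and one on the right, C2. And what sits on the reacting atoms? C5 carries two methyl groups, C3 an ethyl group, and C2, C4 and C6 one hydrogen each.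

All energies are electronic energies in the gas phase; a reaction energy is the difference between the reactant and the product, each at its lowest located minimum; one set of geometries, optimised at B3LYP-D3(BJ)/def2-SVP, serves both levels. For this step the calculation gives a reaction energy of 13.7 kcal/mol at B3LYP-D3(BJ)/def2-SVP and of 17.7 kcal/mol at ωB97M-V/def2-TZVP: the reaction energy shifts by +4.0 kcal/mol. For this class (290 counted steps), the shift has its median at +5.6 kcal/mol; +3.8 kcal/mol to +7.0 kcal/mol holds eight of ten; this step, one of those counted, lies inside that span. As to a further step of the class, add 5.6 kcal/mol to the value at B3LYP-D3(BJ)/def2-SVP, and the result estimates that step's reaction energy at ωB97M-V/def2-TZVP, usually to within 1.8 kcal/mol, that span's farthest reach from its median; it is the shift's spread that the margin measures: how near either level comes to the true value is another matter. On this step: 13.7 kcal/mol plus 5.6 kcal/mol gives 19.3 kcal/mol; at ωB97M-V/def2-TZVP the calculation gives 17.7 kcal/mol, 1.6 kcal/mol away, inside the margin.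

How often such an estimate holds was counted on some computed cases of the class; for further cases it may hold less often.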